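Which carbon of the double bond in `C=CCOC` ends up bonded to the terminal nitrogen of `C=[N+]=[N-]`?

I start with the atoms. In `[CH2:5]=[N+:4]=[N-:9]` the chain runs C5, N4, N9. C5 is a methylene carbon, N4 is the middle atom, N9 is the terminal nitrogen. In `COC[CH:2]=[CH2:7]` the double bond joins C2 and C7. C2 carries the methoxymethyl side chain. C7 carries two hydrogens and nothing else. The chain has two ends and the double bond has two ends. Each end of the chain takes one end of the double bond. Two pairings exist, and I write both down.

Pairing one is the substituted carbon at nitrogen path: `[CH2:5]=[N+:4]=[N-:9].COC[CH:2]=[CH2:7]>>COC[C@H:2]1[N:9]=[N:4][CH2:5][CH2:7]1`. Here N9-C2 forms and C5-C7 forms. C5-N4 drops to a single bond, and C7-C2 drops to a single bond. The drawn ring has five atoms: C2, N9, N4, C5, C7. The side chain stands on a ring carbon bonded to nitrogen.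

Pairing two is the substituted carbon at carbon path: `[CH2:5]=[N+:4]=[N-:9].COC[CH:2]=[CH2:7]>>COC[C@H:2]1[CH2:5][N:4]=[N:9][CH2:7]1`. Now C5-C2 forms and N9-C7 forms. C5-N4 drops to a single bond, and C2-C7 drops to a single bond. The drawn ring again has five atoms: C2, C5, N4, N9, C7. The side chain now stands on a ring carbon between two ring carbons.

I compare the two drawings. Each path makes one new carbon-carbon bond and one new carbon-nitrogen bond. In each product the two nitrogens sit next to each other, drawn with a double bond between them. The ether oxygen and its methyl group take no part on either path. Only the partners differ.

Three things stay open. How long are the new bonds at each transition state? What barrier does each path have? Can one path be named over the other?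

I take the substituted carbon at nitrogen path. At its transition state the reacting atoms form a ring of five atoms. The two contacts I care about are C5-C7 and N9-C2. The optimised structure has lengths of 2.22 Å for C5-C7 and 2.33 Å for N9-C2 at the transition state of the substituted carbon at nitrogen path.

I turn to the substituted carbon at carbon path. Its reacting atoms also form a ring of five atoms. The contacts here are C5-C2 and N9-C7. Its saddle point has lengths of 2.22 Å for C5-C2 and 2.33 Å for N9-C7 at the transition state of the substituted carbon at carbon path.

Now I need the heights of these two saddle points. The level is ωB97M-V/def2-TZVP//B3LYP-D3(BJ)/def2-SVP in the gas phase and the energies are given in electronic energy, unless something else is named; a barrier is counted from the separated molecules. In the calculation, the barrier in electronic energy above the separated molecules at ωB97M-V/def2-TZVP//B3LYP-D3(BJ)/def2-SVP in the gas phase on the substituted carbon at nitrogen path, 15.7 kcal/mol, and that on the substituted carbon at carbon path, 15.0 kcal/mol, are about the same. I want the gap itself. The barrier in electronic energy above the separated molecules at ωB97M-V/def2-TZVP//B3LYP-D3(BJ)/def2-SVP in the gas phase of the substituted carbon at carbon path and that of the substituted carbon at nitrogen path lie 0.7 kcal/mol apart, which counts as about the same. Can I name one path? The substituted carbon at carbon path and the substituted carbon at nitrogen path lie too close to name a winner.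

I move to the bonds themselves. Bond orders are Wiberg bond orders in the IAO basis, at B3LYP-D3(BJ)/def2-SVP. How far have the forming bonds come on each path, and how evenly? The two paths are about the same in the mean share of their change in bond order that the two forming bonds have made and the synchronicity, all at the transition state. And where does each saddle point stand between the reactants and the ring? The transition state is early in both paths.

The two products differ in where C2 sits. One has C2 bonded to N9, the other has C2 bonded to C5. What energy does each ring come to? The calculation finds that the reaction energy in electronic energy between the separate, relaxed molecules of the two sides at ωB97M-V/def2-TZVP//B3LYP-D3(BJ)/def2-SVP in the gas phase on the substituted carbon at nitrogen path, -40.9 kcal/mol, and that on the substituted carbon at carbon path, -40.5 kcal/mol, are about the same.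

One check remains: the barriers at the level of the geometries. The barrier in electronic energy above the separated molecules at B3LYP-D3(BJ)/def2-SVP in the gas phase on the substituted carbon at nitrogen path, 12.0 kcal/mol, and that on the substituted carbon at carbon path, 11.1 kcal/mol, are about the same.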